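In `c1csc([C:6]#[N+:4][O-:9])c1.CO[C:5]#[C:3]C>>CO[c:5]1[c:6](-c2cccs2)[n:4][o:9][c:3]1C`, C6 carries a thiophene ring and is bonded to N4, and N4 in turn carries O9; the formal charges sit on N4 and O9. The second molecule holds the triple bond C5-C3, with a methoxy group on C5 and a methyl group on C3. As drawn, from left to right, this step is a 1,3-dipolar cycloaddition of a nitrile oxide to an alkyne. Two bonds form, C6-C5 and O9-C3, so the carbon with the thiophene ring becomes bonded to the carbon with the methoxy group, and the carbon with the methyl group becomes bonded to oxygen. The product holds a ring of five atoms, C3, C5, C6, N4 and O9, and all three groups remain on it.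

At the saddle point of this step the reacting atoms form a ring of five atoms. That saddle point and the minima on both sides were optimised at B3LYP-D3(BJ)/def2-SVP; every other level in this discussion is a single point on those geometries. Two questions are open. How high does the barrier stand at each level? And how far does each value lie from the one at the level of the geometries?

Throughout, energies are given in electronic energy at B3LYP-D3(BJ)/def2-SVP in the gas phase and a barrier is counted from the separated molecules, unless something else is named. The reference value for this saddle point is a 12.0 kcal/mol barrier at B3LYP-D3(BJ)/def2-SVP in the gas phase, in electronic energy, above the separated molecules. The first of the remaining levels brings a 16.9 kcal/mol barrier at B3LYP/6-31G(d)//B3LYP-D3(BJ)/def2-SVP in the gas phase, in electronic energy, above the separated molecules. Next comes a 15.1 kcal/mol barrier at PBE0-D3(BJ)/def2-TZVP//B3LYP-D3(BJ)/def2-SVP in the gas phase, in electronic energy, above the separated molecules. The following pair of levels shares its functional and differs in basis set: the first brings a 17.6 kcal/mol barrier at M06-2X/6-311+G(d,p)//B3LYP-D3(BJ)/def2-SVP in the gas phase, in electronic energy, above the separated molecules, the second a 19.9 kcal/mol barrier at M06-2X/def2-TZVP//B3LYP-D3(BJ)/def2-SVP in the gas phase, in electronic energy, above the separated molecules. The series closes with a 19.5 kcal/mol barrier at ωB97X-D/def2-TZVP//B3LYP-D3(BJ)/def2-SVP in the gas phase, in electronic energy, above the separated molecules.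

Now the reaction energies, in the same order of levels, for the step from the two reactants to the ring product. The reference value here is a -84.3 kcal/mol reaction energy at B3LYP-D3(BJ)/def2-SVP in the gas phase, in electronic energy, between the separate, relaxed molecules of the two sides. The first two single points bring a -81.3 kcal/mol reaction energy at B3LYP/6-31G(d)//B3LYP-D3(BJ)/def2-SVP in the gas phase, in electronic energy, between the separate, relaxed molecules of the two sides and a -87.7 kcal/mol reaction energy at PBE0-D3(BJ)/def2-TZVP//B3LYP-D3(BJ)/def2-SVP in the gas phase, in electronic energy, between the separate, relaxed molecules of the two sides. The pair that shares a functional brings a -85.6 kcal/mol reaction energy at M06-2X/6-311+G(d,p)//B3LYP-D3(BJ)/def2-SVP in the gas phase, in electronic energy, between the separate, relaxed molecules of the two sides and a -83.4 kcal/mol reaction energy at M06-2X/def2-TZVP//B3LYP-D3(BJ)/def2-SVP in the gas phase, in electronic energy, between the separate, relaxed molecules of the two sides. The series closes with a -85.5 kcal/mol reaction energy at ωB97X-D/def2-TZVP//B3LYP-D3(BJ)/def2-SVP in the gas phase, in electronic energy, between the separate, relaxed molecules of the two sides.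

What remains is the distance of each barrier from its reference value. Beginning with the first level of the series, in electronic energy in the gas phase, the change from B3LYP-D3(BJ)/def2-SVP to B3LYP/6-31G(d)//B3LYP-D3(BJ)/def2-SVP raises the barrier, counted from the separated molecules, by 4.9 kcal/mol. Next, in electronic energy in the gas phase, the change from B3LYP-D3(BJ)/def2-SVP to PBE0-D3(BJ)/def2-TZVP//B3LYP-D3(BJ)/def2-SVP raises the barrier, counted from the separated molecules, by 3.1 kcal/mol. For the pair that shares a functional, in electronic energy in the gas phase, the change from B3LYP-D3(BJ)/def2-SVP to M06-2X/6-311+G(d,p)//B3LYP-D3(BJ)/def2-SVP raises the barrier, counted from the separated molecules, by 5.6 kcal/mol. For its second member, in electronic energy in the gas phase, the change from B3LYP-D3(BJ)/def2-SVP to M06-2X/def2-TZVP//B3LYP-D3(BJ)/def2-SVP raises the barrier, counted from the separated molecules, by 7.9 kcal/mol. Finally, in electronic energy in the gas phase, the change from B3LYP-D3(BJ)/def2-SVP to ωB97X-D/def2-TZVP//B3LYP-D3(BJ)/def2-SVP raises the barrier, counted from the separated molecules, by 7.5 kcal/mol.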